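The step `c1csc([C:8]#[N+:2][O-:4])c1.C=CC[CH:6]=[CH2:3]>>C=CC[C@H:6]1[O:4][N:2]=[C:8](c2cccs2)[CH2:3]1` asks for two new bonds, C8-C3 and O4-C6, and as drawn no bond breaks. The step drawn here, read from left to right, is a 1,3-dipolar cycloaddition of a nitrile oxide to an alkene. Partner A is `[O-:4][N+:2]#[C:8]c1cccs1`, which bears N2, O4 and C8, and partner B is `C=CC[CH:6]=[CH2:3]`, which bears C3 and C6. In partner A, C8 carries a thiophene ring through the ring carbon next to sulfur, N2 bears a formal positive charge and O4 a formal negative charge. In partner B, C3 is the terminal methylene end of one double bond, and C6 carries the allyl group, whose own double bond stands unchanged on both sides of the arrow. The thiophene ring and the allyl group sit next to the reacting atoms and appear intact in the product. Across the arrow, C3-C6 drops to a single bond and C8-N2 drops to a double bond. The product holds a five-membered ring with oxygen and nitrogen as neighbours.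

How far have the new bonds come at the saddle point? Which partner gives electrons to the other? How high is the climb, and where does the step end?

The optimised saddle point has a single imaginary frequency of 387i cm-1, and its geometry places C8-C3 at 2.23 Å and O4-C6 at 2.38 Å at the transition state. The finished ring has C8-C3 at 1.51 Å at the product end of the path and O4-C6 at 1.45 Å. Bond orders put these distances on a common scale. Bond orders are Wiberg bond orders in the IAO basis and charges are IAO charges, at B3LYP-D3(BJ)/def2-SVP. The bond order of C8-C3 at the transition state, 0.28, is larger than that of O4-C6, 0.20. The bonds present from the start stand as C8-N2 with a bond order of 2.04 at the transition state, C3-C6 with a bond order of 1.67 and O4-N2 with a bond order of 1.41. C8-C3 has covered 29% of the way to its product bond order, and O4-C6 has covered 21% of the way to its product bond order. On average the two forming bonds stand at 25% of their change in bond order, and the saddle point is early. Along the path the bonds change in one stage. How is the motion over the saddle point shared between the two new bonds? C8-C3 makes up 67% of the stretching of the two forming bonds in the imaginary mode, and O4-C6 makes up 33% of the stretching of the two forming bonds in the imaginary mode.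

Now the flow of electrons between the partners. Partner B has given up 0.05 e of charge at the transition state, and partner A has taken up 0.05 e of charge at the transition state. The frontier orbitals put the same question another way: the gap from the HOMO of partner A to the LUMO of partner B at B3LYP-D3(BJ)/def2-SVP, 6.3 eV, is larger than the gap from the HOMO of partner B to the LUMO of partner A at B3LYP-D3(BJ)/def2-SVP, 5.4 eV.

For the energies that come next, the setting, unless another is named: electronic energy with zero-point energy, ωB97M-V/def2-TZVP//B3LYP-D3(BJ)/def2-SVP, the gas phase, with a barrier measured from the complex of the two partners. The climb comes out as a 16.8 kcal/mol barrier above the complex of the two partners, in electronic energy with zero-point energy at ωB97M-V/def2-TZVP//B3LYP-D3(BJ)/def2-SVP in the gas phase. The step closes with a -46.4 kcal/mol reaction energy between the minima at the two ends of the path, in electronic energy with zero-point energy at ωB97M-V/def2-TZVP//B3LYP-D3(BJ)/def2-SVP in the gas phase.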